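Let us start with the forecaster's first thought on seeing this on the board, `Clc1ccccc1[C:6]#[N+:9][O-:2].N#C[C:5]#[C:8]C#N>>N#C[c:5]1[c:6](-c2ccccc2Cl)[n:9][o:2][c:8]1C#N`: what class of step is it? The step drawn here, read from left to right, is a 1,3-dipolar cycloaddition of a nitrile oxide to an alkyne. Partner A is `[O-:2][N+:9]#[C:6]c1ccccc1Cl`, which bears O2, C6 and N9, and partner B is `N#C[C:5]#[C:8]C#N`, which bears C5 and C8. We read the drawing slowly. C6 carries the chlorophenyl ring, and C5 and C8 each carry a cyano group. Two bonds have to form, C6-C5 and O2-C8. The product is a ring of five atoms.

The forecaster reasoned that the two cyano groups would make partner B a very poor donor and a very good acceptor. It expected the main orbital interaction to run from the highest filled orbital of partner A into the empty orbital of partner B. The forecaster judged that the aryl group should help a little by delocalization. It thought the orbital gap would be moderate. The forecaster concluded that the barrier should lie clearly below that of an unactivated alkyne.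

Then the forecaster pictured the geometry. It expected the carbon-carbon bond to form ahead of the carbon-oxygen bond, mistaking the carbon end of partner A for the more nucleophilic one, which in a nitrile oxide is the oxygen. It guessed a length for each forming bond, and the carbon-oxygen bond would be the longer of the two. The forecaster concluded that a clearly exothermic ring closure should give an early transition state, with long forming bonds and an alkyne that would be little distorted.

Now we turn to the calculation and take the saddle point itself. It carries a single imaginary frequency of 412i cm-1, and the path has a single stage. We measure the bond between the two carbons on the board, and the optimised structure has a C6-C5 distance of 2.23 Å at the transition state. The forecast of 2.20 Å for C6-C5 came out 0.03 Å too short, which counts as a hit. Across the ring we find an O2-C8 distance of 2.18 Å. The forecast of 2.42 Å for O2-C8 came out 0.24 Å too long. For scale, we look at the finished ring, which has a C6-C5 distance of 1.44 Å at the product end of the path and an O2-C8 distance of 1.34 Å.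

How far have the bonds come? We need a convention for that: charges are IAO charges and bond orders are Wiberg bond orders in the IAO basis, at B3LYP-D3(BJ)/def2-SVP. The new links stand as C6-C5 with a bond order of 0.25 at the transition state and O2-C8 with a bond order of 0.24. Inside the partners we read N9-O2 with a bond order of 1.42, C6-N9 with a bond order of 2.10 and C5-C8 with a bond order of 2.26. The two forming bonds have made 21% of their change in bond order on average. The blind forecast that the transition state would be early holds: this is an early transition state.

Next we write the frontier orbitals beside the structures, with the HOMO of partner A at -6.6 eV at B3LYP-D3(BJ)/def2-SVP and the LUMO of partner B at -3.3 eV at B3LYP-D3(BJ)/def2-SVP. The gap from the HOMO of partner A to the LUMO of partner B at B3LYP-D3(BJ)/def2-SVP, 3.3 eV, is smaller than the gap from the HOMO of partner B to the LUMO of partner A at B3LYP-D3(BJ)/def2-SVP, 7.3 eV. Turning to the charges, partner A has given up 0.16 e of charge at the transition state. On the oxygen end of the ring we go from -0.35 e on O2 at the reactant end of the path to -0.26 e on O2 at the transition state.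

That leaves the energies, and we settle the convention before writing any of them down: unless the sentence names something else, read every energy as electronic energy with zero-point energy at ωB97M-V/def2-TZVP on geometries from B3LYP-D3(BJ)/def2-SVP in the gas phase and every barrier as measured from the separated molecules. The whole step comes with a -78.0 kcal/mol reaction energy in electronic energy with zero-point energy between the separate, relaxed molecules of the two sides at ωB97M-V/def2-TZVP//B3LYP-D3(BJ)/def2-SVP in the gas phase. Getting the partners into shape is the next entry on the board, and the calculation charges 16.8 kcal/mol of electronic energy to distort partner A into its transition-state shape at B3LYP-D3(BJ)/def2-SVP in the gas phase. Its neighbour on the board is 10.2 kcal/mol of electronic energy to distort partner B into its transition-state shape at B3LYP-D3(BJ)/def2-SVP in the gas phase. Against these two stands an electronic interaction energy of -19.8 kcal/mol between the two distorted partners at the transition state at B3LYP-D3(BJ)/def2-SVP in the gas phase. The 16.8 kcal/mol of electronic energy to distort partner A, the 10.2 kcal/mol of electronic energy to distort partner B and the electronic interaction energy of -19.8 kcal/mol between them add up to the barrier of 7.2 kcal/mol in electronic energy above the separated molecules at B3LYP-D3(BJ)/def2-SVP in the gas phase. One entry remains, the climb itself, which comes out as a barrier of 9.8 kcal/mol in electronic energy with zero-point energy above the separated molecules at ωB97M-V/def2-TZVP//B3LYP-D3(BJ)/def2-SVP in the gas phase. The blind forecast of 12.0 kcal/mol for the barrier in electronic energy with zero-point energy above the separated molecules at ωB97M-V/def2-TZVP//B3LYP-D3(BJ)/def2-SVP in the gas phase came out 2.2 kcal/mol too high.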